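`C=[C-:1][N:9](N=[NH2+])[CH:5]=C`

Two bonds define this step: C1-C5 forms and C5-N9 breaks. In the reactant `C=[C-:1][N:9](N=[NH2+])[CH:5]=C` the nitrogen N9 carries three groups. One is a vinyl carbon C1, drawn with a negative formal charge. The second is the vinyl group attached through C5. The third is a chain of two nitrogen atoms whose terminal member is drawn with a positive formal charge. The vinyl group leaves N9 and arrives at C1, the neighbouring atom, so the step is a shift of a carbon group between two adjacent centres. The product `C=[C:1]([CH:5]=C)/[N:9]=N/N` is drawn free of formal charges. In it C1 bears both the migrated vinyl group and its own methylene end, while N9 is doubly bonded to the next nitrogen of the chain, whose double bond to the terminal nitrogen has dropped to a single bond. The whole change reads `C=[C-:1][N:9](N=[NH2+])[CH:5]=C>>C=[C:1]([CH:5]=C)/[N:9]=N/N`.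

The saddle point and the minima on either side of it were optimised at B3LYP-D3(BJ)/def2-SVP, and the two further levels enter as single points on those geometries. What remains open can be put as questions. How high is the barrier for moving the vinyl group from N9 to C1? What does each of the other levels give for that barrier and for the reaction energy? By how much does each differ from the level of the geometries? A convention is needed before any energy is quoted: barriers are counted from the minimum at the reactant end of the path; unless something else is named they are given in electronic energy, in the gas phase, at B3LYP-D3(BJ)/def2-SVP.

For the barrier, with the saddle point and the minima on both sides kept as optimised at B3LYP-D3(BJ)/def2-SVP, the barrier in electronic energy above the minimum at the reactant end of the path in the gas phase comes to 23.3 kcal/mol at B3LYP-D3(BJ)/def2-SVP, 24.4 kcal/mol at M06-2X/def2-TZVP and 25.6 kcal/mol at ωB97M-V/def2-TZVP.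

The reaction energies form a separate matter, taken in the same order of levels. At the level of the geometries the calculation gives a -61.3 kcal/mol reaction energy in electronic energy between the minima at the two ends of the path at B3LYP-D3(BJ)/def2-SVP in the gas phase. The first of the single-point levels returns a -63.3 kcal/mol reaction energy in electronic energy between the minima at the two ends of the path at M06-2X/def2-TZVP//B3LYP-D3(BJ)/def2-SVP in the gas phase. The second yields a -64.3 kcal/mol reaction energy in electronic energy between the minima at the two ends of the path at ωB97M-V/def2-TZVP//B3LYP-D3(BJ)/def2-SVP in the gas phase.

There remain the shifts in the barrier for this one saddle point. For the first single-point level, set against B3LYP-D3(BJ)/def2-SVP, M06-2X/def2-TZVP//B3LYP-D3(BJ)/def2-SVP raises the barrier, counted from the minimum at the reactant end of the path, by 1.1 kcal/mol, both in electronic energy in the gas phase. For the second, set against B3LYP-D3(BJ)/def2-SVP, ωB97M-V/def2-TZVP//B3LYP-D3(BJ)/def2-SVP raises the barrier, counted from the minimum at the reactant end of the path, by 2.4 kcal/mol, both in electronic energy in the gas phase.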